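`COC[N:5]=[N+:4]=[N-:8].CC[CH:7]=[C:3](C)C`

The bonds to be made are N5-C3 and N8-C7, and none has to be broken outright, in the reaction `COC[N:5]=[N+:4]=[N-:8].CC[CH:7]=[C:3](C)C>>CC[C@H:7]1[N:8]=[N:4][N:5](COC)[C:3]1(C)C`. As drawn, from left to right, this step is a 1,3-dipolar cycloaddition of an azide to an alkene. The azide is a chain of three nitrogens, N5, N4 and N8, drawn with a formal positive charge on N4 and a formal negative charge on N8. N5 carries the methoxymethyl group, attached through its methylene carbon, and N8 is the terminal nitrogen, with no substituent. The alkene has its double bond between C7 and C3: C3 bears two methyl groups, and C7 bears an ethyl group and a hydrogen. N5-N4 drops to a single bond, and C3-C7 drops to a single bond. The product is a ring of five atoms, running C7, N8, N4, N5, C3, and no atom in it has a formal charge. C7, with its hydrogen, its ethyl group, N8 and C3 around it, is a stereocentre in the product, drawn with one configuration; C3, with its two methyl groups, is none. Every structure stays as optimised in the gas phase; a solvent model changes the energy alone; every barrier here is an electronic energy at B3LYP-D3(BJ)/def2-SVP; as its zero a barrier has the separated molecules. This step has a barrier of 13.3 kcal/mol in the gas phase and one of 14.1 kcal/mol in a conductor-like polarizable continuum model of toluene, and the shift is +0.8 kcal/mol. Among the steps counted for the class, 759 in all, the barrier shifts by a median of +0.9 kcal/mol, in eight of ten steps by +0.4 kcal/mol to +1.6 kcal/mol; this step is one of the counted; it lies within that span. With a further step of the class in view, its barrier in the gas phase plus 0.9 kcal/mol stands for the one in the conductor-like model of toluene, plus or minus 0.7 kcal/mol (so far does the span reach from its median); the margin takes up the spread of the shift: how near a continuum model comes to a real solvent is another matter; with 0.7 kcal/mol of margin on 0.9 kcal/mol, eight cases of ten share the sign of the shift, while its size runs from +0.4 kcal/mol to +1.6 kcal/mol. Carried out on this step, the rule gives 13.3 kcal/mol plus 0.9 kcal/mol, that is 14.2 kcal/mol; in the conductor-like model of toluene the calculation finds 14.1 kcal/mol, so that 0.1 kcal/mol lies between the two, inside the margin; the barrier in the gas phase, left as it is, lies 0.8 kcal/mol from the value computed in the conductor-like model of toluene. This step's gas-phase barrier is better taken from ωB97M-V/def2-TZVP, which on the same geometries gives 20.5 kcal/mol.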